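`O[C@@H:4]([CH2:3][CH:1]=[CH2:6])[CH:8]=[CH2:9]`

Note to self, for this one step. C4 carries the hydroxyl group and one hydrogen, and two carbon arms leave it: a vinyl group through C8, with C9 as its methylene end, and an allyl group through C3, where C3 is a methylene, C1 a vinyl carbon bearing one hydrogen, and C6 the methylene end. Written out with labels, the step is `O[C@@H:4]([CH2:3][CH:1]=[CH2:6])[CH:8]=[CH2:9]>>O/[CH:4]=[CH:8]/[CH2:9][CH2:6][CH:1]=[CH2:3]`. The step drawn here, read from left to right, is a Cope rearrangement.

The reactant is an open chain of six carbons, running C9, C8, C4, C3, C1, C6, with a double bond at each end and the hydroxyl group as its one substituent. C4 has four different groups on it, so it is a stereocentre, and the drawing fixes its configuration. The two methylene ends, C6 and C9, are the atoms that join: C6-C9 forms. C3-C4, the bond between the two saturated chain carbons, breaks. C1-C3 rises to a double bond, and so does C4-C8. C6-C1 drops to a single bond, and C8-C9 drops to a single bond. Every hydrogen stays on its carbon, and the hydroxyl group stays on C4. At the saddle point the reacting atoms C6, C1, C3, C4, C8 and C9 form a ring of six atoms, a chair.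

The product is again an open chain, now with C9 and C6 as neighbouring methylenes. It is an enol: C4 bears the oxygen and one hydrogen, with the oxygen and C9 drawn trans across the new double bond to C8, and C4 is no longer a stereocentre. C3 is now the methylene end of a vinyl group on C1.

Counted from the reactant at its lowest located minimum: electronic energies, gas phase, geometries from B3LYP-D3(BJ)/def2-SVP throughout. 35.8 kcal/mol at M06-2X/def2-TZVP, 38.1 kcal/mol at ωB97M-V/def2-TZVP: this step's barrier moves by +2.3 kcal/mol between the two. For that change the class's median is +2.2 kcal/mol over 506 steps computed alike; eight of ten lie between +1.8 kcal/mol and +2.8 kcal/mol; this step lies inside that span. For a next step of this class computed alike: add the class's median to the barrier at M06-2X/def2-TZVP and allow for 0.6 kcal/mol: so near the sum came to the barrier at ωB97M-V/def2-TZVP in eight of ten or more of these steps. On this step itself 35.8 kcal/mol with the median added gives 38.0 kcal/mol, 0.1 kcal/mol from the 38.1 kcal/mol at ωB97M-V/def2-TZVP: within that allowance.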